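`COc1ccc([C:2]#[N+:1][N-:4]/[CH:8]=[CH:3]/C)cc1`

Start with the left-hand structure, and read off what sits on each reacting atom. C2 carries an aryl ring with a methoxy group at the position opposite C2, and you see C2 joined to N1 by a triple bond. N1 bears the formal positive charge, and its neighbour N4 bears the formal negative charge. N4 is bonded to C8, a carbon with one hydrogen, and C8 is joined by a double bond to C3, which holds one hydrogen and a methyl group. So the chain runs C2, N1, N4, C8, C3, with the aryl ring at one end and the methyl group at the other. The reaction as drawn is `COc1ccc([C:2]#[N+:1][N-:4]/[CH:8]=[CH:3]/C)cc1>>COc1ccc([C:2]2=[N:1][N:4]=[CH:8][C@@H:3]2C)cc1`.

The step drawn here, read from left to right, is a 1,5-electrocyclisation of an N-vinyl nitrile imine.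

Now compare the two sides. The product as drawn holds a five-membered ring. C2-C3 is the new bond, and it joins the carbon with the aryl ring to the carbon with the methyl group. N4-C8 rises to a double bond. C8-C3 drops to a single bond. C2-N1 is drawn triple on the left and double on the right. N1 and N4 carry no formal charge on the right.

That much you can read from the drawing, and the positions and heights are still open. You need two conventions for the numbers. The level is B3LYP-D3(BJ)/def2-SVP in the gas phase, the energies are given in electronic energy and a barrier is counted from the minimum at the reactant end of the path, unless something else is named. Also, by bond order is meant the Wiberg bond order in the IAO basis.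

Take C2-C3 as the bond to watch on the way up. In the calculation, at 26% of the stretch of the path in which the bonds change, the electronic energy at B3LYP-D3(BJ)/def2-SVP in the gas phase is 16.0 kcal/mol above the minimum at the reactant end of the path, with C2-C3 at 2.45 Å (bond order 0.28).

Where does the transition state lie? The transition state is reached at 30% of the stretch of the path in which the bonds change. And how far has the bond change come there? Judged by how far the bond change has come at the transition state, 26% (under 40% early, over 60% late), the transition state is early; the per cent of the stretch says where it lies on the way, which is another measure.

How high is the barrier? The calculation finds a 16.1 kcal/mol barrier above the minimum at the reactant end of the path, in electronic energy at B3LYP-D3(BJ)/def2-SVP in the gas phase. Beside it stands a 12.4 kcal/mol barrier above the minimum at the reactant end of the path, in electronic energy at ωB97M-V/def2-TZVP//B3LYP-D3(BJ)/def2-SVP in the gas phase.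

At what point of the stretch does C2-C3 pass the middle of its change? C2-C3 reaches half of its change at 48% of the stretch of the path in which the bonds change. Along the path the bonds change in one stage.

Look once more at C2 and C3, the atoms of the new bond. On the computed path, at 96% of the stretch of the path in which the bonds change, the electronic energy at B3LYP-D3(BJ)/def2-SVP in the gas phase is 11.9 kcal/mol below the minimum at the reactant end of the path, with C2-C3 at 1.66 Å (bond order 0.93). At 96% of that stretch the path is not yet at its end: the energy there lies 24.9 kcal/mol above the minimum at the product end of the path. The step comes out with a reaction energy of -36.8 kcal/mol between the minima at the two ends of the path, in electronic energy at B3LYP-D3(BJ)/def2-SVP in the gas phase. With the geometries unchanged, a better level, ωB97M-V/def2-TZVP, gives this step a reaction energy of -48.6 kcal/mol.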